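`c1c[c:3]([N+:4]#[C-:2])ccc1C1CC1`

Take the two bonds at stake here, C3-C2 and C3-N4, and find them in this reaction: `c1c[c:3]([N+:4]#[C-:2])ccc1C1CC1>>c1c[c:3]([C:2]#[N:4])ccc1C1CC1`. What stands on the left? The molecule is `[C-:2]#[N+:4][c:3]1ccc(C2CC2)cc1`, a six-membered carbon ring with two groups on opposite carbons. One of them is a cyclopropyl group, a three-membered ring joined to the six-membered ring through one of its carbons. The other is an isocyano group on C3: N4 is bonded to the ring, and C2 is the terminal atom, bonded to N4 alone. As drawn, N4 bears a formal plus charge and C2 a formal minus charge. And on the right? You find `[N:4]#[C:2][c:3]1ccc(C2CC2)cc1`, with the same two rings and a cyano group on C3: now C2 is bonded to the ring, and N4 is the terminal atom. Neither of these two atoms bears a formal charge there.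

So what has to happen? C3-N4 breaks and C3-C2 forms, one bond of each kind. Go through the neighbours atom by atom. C3 holds N4 on the left and C2 on the right. C2 has one neighbour on the left and two on the right. N4 has two neighbours on the left and one on the right. A triple bond joins C2 and N4 on both sides as drawn, so you can read the pair as turned end for end on C3. Does anything else change? The six-membered ring and the cyclopropyl group are drawn alike on both sides, and every atom on the left is there on the right, with nothing entering and nothing leaving. You are looking at one step, from one minimum over one saddle point to the next minimum. How high is that saddle point?

Each number in a solvent rests on single points at the gas-phase geometries, in electronic energy at B3LYP-D3(BJ)/def2-SVP, and is set against the gas phase; the barrier is counted from the minimum at the reactant end of the path; up to 0.5 kcal/mol counts as about the same. The calculation gives a barrier of 41.8 kcal/mol in the gas phase. With the conductor-like model, acetonitrile raises the barrier by 0.1 kcal/mol; toluene raises it by 0.1 kcal/mol: both count as about the same as in the gas phase. With SMD, acetonitrile lowers the barrier by 0.6 kcal/mol; toluene lowers it by 0.3 kcal/mol: the second counts as about the same as in the gas phase. Between the conductor-like model and SMD the barrier differs most for acetonitrile: by 0.7 kcal/mol, SMD's being the lower. The charges are IAO charges. The labelled atoms are C3, the ring carbon, and C2 and N4, the carbon and the nitrogen of the group on it; at them C3-C2 forms and C3-N4 breaks. At the transition state the labelled atoms bear about as much charge, signs aside, as at the reactant end of the path. In every 100 steps computed alike whose labelled atoms bear about as much charge, signs aside, at the transition state, acetonitrile in the conductor-like model lowers the barrier in 48, raises it in 17 and leaves it about the same in 35: this step belongs to the 35 with about the same barrier; in SMD acetonitrile lowers this step's barrier.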